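`C[C:4](=[CH2:9])[O:7][CH2:3]/[CH:2]=[CH:5]/C(F)(F)F`

The ring of atoms in which the bonds change has six members, C9, C4, O7, C3, C2 and C5, and at the saddle point of this reaction it is boat-shaped. All six belong to one open-chain molecule, `C[C:4](=[CH2:9])[O:7][CH2:3]/[CH:2]=[CH:5]/C(F)(F)F`, an ether with O7 as its single oxygen atom. Two carbon chains meet at O7. On one side stands C4, which carries a methyl group and is joined by a double bond to the methylene end C9. On the other side stands the methylene carbon C3, bonded to C2, and C2 is joined by a double bond to C5. C5 bears one hydrogen and the trifluoromethyl group. C9 and C5 are the two ends of the chain of six atoms, and both are alkene carbons.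

In this step the new bond C9-C5 forms and O7-C3 breaks. The other four ring bonds change their order in the same step: C4-O7 rises to a double bond, C3-C2 rises to a double bond, C9-C4 drops to a single bond and C2-C5 drops to a single bond.

The product is `C[C:4]([CH2:9][C@@H:5](C(F)(F)F)[CH:2]=[CH2:3])=[O:7]`, a methyl ketone with a terminal double bond. O7 is now the carbonyl oxygen on C4, and the methyl group stays on that carbonyl carbon. C9 is a methylene link between C4 and C5. The trifluoromethyl group, which began on an alkene carbon, ends on the saturated carbon C5, next to C2. C5 carries four different substituents, namely hydrogen, the trifluoromethyl group, C9 and C2, and it is drawn as a stereocentre of one configuration. C2 and C3 make up the terminal double bond, with C3 as its methylene end.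

This reaction's class has a card, which rests on 42 reactions of our own computing; each is, as drawn, a Claisen-type [3,3]-sigmatropic rearrangement of an allyl vinyl or allyl aryl ether, sulfide or amine, and has a path that joins its two ends; all of them are computed here along the path that passes through a boat-shaped saddle point, start from a 2,6-disubstituted allyl vinyl ether, and vary in the (E) group on the end carbon of the allyl part, with a methyl group on the oxygen-bearing vinyl carbon. A barrier counts from the minimum at the reactant end of the path; all energies are electronic, at ωB97M-V/def2-TZVP//B3LYP-D3(BJ)/def2-SVP in the gas phase. On the card the middle eight tenths of the barriers run from 33.7 kcal/mol to 35.5 kcal/mol, around a median of 34.9 kcal/mol. With each member left out in turn, the median of the others misses its barrier by 0.5 kcal/mol on the mean and comes within two kcal/mol for 98% of them. Left out in its turn, this reaction is given 34.9 kcal/mol. Calculated, the barrier is 35.5 kcal/mol. Against the card's middle eight tenths this barrier lies at the span's upper edge. The estimate is 0.6 kcal/mol too low; this miss is about as large as the card's mean error, 0.5 kcal/mol. At the saddle point, C9-C5: between 2.38 Å and 2.45 Å in eight of ten of the card's reactions, 2.42 Å by the card's estimate, 2.38 Å in the calculation; O7-C3: between 1.93 Å and 2.02 Å in eight of ten of the card's reactions, 1.97 Å by the card's estimate, 1.90 Å in the calculation. By how far its bonds have changed, this is a central transition state.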